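`CC(C)[n:6]1[n:2][n:4][c:9](-c2ccccc2)[n:8]1`

The bonds to be made and broken in this case, C9-N4, N6-N2, C9-N8 and N2-N4, all lie among the labelled atoms of `CC(C)[n:6]1[n:2][n:4][c:9](-c2ccccc2)[n:8]1>>CC(C)[N-:6][N+:8]#[C:9]c1ccccc1.[N:2]#[N:4]`. As drawn, from left to right, this step is a loss of dinitrogen from a 2,5-disubstituted tetrazole to a nitrile imine.

The reactant `CC(C)[n:6]1[n:2][n:4][c:9](-c2ccccc2)[n:8]1` is a five-membered ring of four nitrogen atoms and one carbon atom. Going round the ring, N6 is bonded to N2, N2 to N4, N4 to C9, C9 to N8, and N8 closes the circuit at N6. Two ring atoms carry substituents: N6 bears an isopropyl group and C9 bears a phenyl group. N2, N4 and N8 carry none. The two substituted atoms are linked on one side through N8 alone and on the other side through the adjacent pair N2 and N4.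

Two ring bonds break, C9-N4 and N6-N2. These are the two links that tie the pair N2 and N4 to the rest of the ring. No bond forms between atoms that are apart in the reactant, and C9-N8 and N2-N4 each join the same two atoms on both sides of the arrow. The isopropyl and phenyl groups stay on their atoms, and the bonds within them are absent from the list of changes.

One molecule gives two, and the five ring atoms divide into a set of three and a set of two. N2 and N4 make up dinitrogen, `N#N`, joined by a triple bond. N6, N8 and C9 make up the open chain of `CC(C)[N-:6][N+:8]#[C:9]c1ccccc1`, where C9 bears the phenyl group and a triple bond to N8, N8 carries the formal positive charge, and N6 bears the isopropyl group and the formal negative charge.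

Both barriers count from the reactant at its lowest located minimum, at B3LYP-D3(BJ)/def2-SVP in the gas phase, with geometries and harmonic frequencies of that level; in this class one molecule passes through the saddle point. Zero-point energy is what a molecule's vibrations keep at absolute zero; a barrier takes in its change from starting point to saddle point. In electronic energy 44.6 kcal/mol, with zero-point energy 40.8 kcal/mol: this reaction's correction comes to -3.8 kcal/mol. 197 reactions of the class are counted: their median correction is -3.7 kcal/mol, and four of five run from -3.9 kcal/mol to -3.6 kcal/mol. For a further reaction of the class: its electronic barrier less 3.7 kcal/mol, margin 0.2 kcal/mol: enough in at least four of five counted reactions. Here: 40.9 kcal/mol with the median correction, 40.8 kcal/mol by the calculation: 0.1 kcal/mol apart, inside the margin.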